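`C/[CH:3]=[CH:1]/[CH:6]=[CH:9]/C#N.N#C[CH:5]=[CH2:2]`

Two bonds have to be made: C3-C2 forms and C9-C5 forms. Nothing is broken outright. In the diene `C/[CH:3]=[CH:1]/[CH:6]=[CH:9]/C#N`, C3-C1 drops to a single bond and C6-C9 drops to a single bond, while between them C1-C6 rises to a double bond. In the alkene `N#C[CH:5]=[CH2:2]`, C2-C5 drops to a single bond.

What do the ends carry? C3 bears the methyl group and C9 a cyano group. In the second molecule C5 bears the cyano group and C2 is the methylene end. The product `C[C@@H:3]1[CH:1]=[CH:6][C@H:9](C#N)[C@@H:5](C#N)[CH2:2]1` therefore has its two cyano groups on neighbouring ring carbons, C9 and C5, and the methyl group on C3, next to C2.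

What does the saddle point look like? Its reacting atoms C3, C1, C6, C9, C5 and C2 form a ring of six atoms, and the arrangement is exo. This structure and the minima on both sides were optimised at B3LYP-D3(BJ)/def2-SVP, in the gas phase. The other levels are single points on those geometries.

How high is the climb to that saddle point? A convention is needed before any energy is named: barriers are counted from the separated molecules; unless something else is named they are given in electronic energy, in the gas phase, at B3LYP-D3(BJ)/def2-SVP. For the approach of the two molecules the calculation finds a barrier of 14.8 kcal/mol in electronic energy above the separated molecules at B3LYP-D3(BJ)/def2-SVP in the gas phase. Closing the ring comes with a reaction energy in electronic energy between the separate, relaxed molecules of the two sides at B3LYP-D3(BJ)/def2-SVP in the gas phase that comes to -36.7 kcal/mol.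

What remains when the dispersion term is left out? The same structures then show a barrier of 24.5 kcal/mol in electronic energy above the separated molecules at B3LYP/def2-SVP//B3LYP-D3(BJ)/def2-SVP in the gas phase. As for the term itself, at B3LYP-D3(BJ)/def2-SVP, in electronic energy, the D3(BJ) dispersion term lowers the barrier, counted from the separated molecules, by 9.7 kcal/mol. The two sides of the equation are then separated by a reaction energy in electronic energy between the separate, relaxed molecules of the two sides at B3LYP/def2-SVP//B3LYP-D3(BJ)/def2-SVP in the gas phase that comes to -27.2 kcal/mol.

What does the third level say of the same saddle point? Here the computed result is a barrier of 20.0 kcal/mol in electronic energy above the separated molecules at M06-2X/def2-TZVP//B3LYP-D3(BJ)/def2-SVP in the gas phase. For the product side it yields a reaction energy in electronic energy between the separate, relaxed molecules of the two sides at M06-2X/def2-TZVP//B3LYP-D3(BJ)/def2-SVP in the gas phase that comes to -38.6 kcal/mol. Set against the level of the geometry, going from B3LYP-D3(BJ)/def2-SVP to M06-2X/def2-TZVP//B3LYP-D3(BJ)/def2-SVP, in electronic energy in the gas phase, raises the barrier, counted from the separated molecules, by 5.2 kcal/mol.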